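`N#Cc1cccc([C@@H:2]2[CH:1]=[CH:6][CH2:7][O:3][S@@:4]2=O)c1`

Start with the ring of atoms in which the bonds change, and walk round it with me: from C2 to C1, on to C6 and C7, then to O3, to S4 and back to C2. You are looking at a six-membered ring that holds one sulfur and one oxygen in its chain, and S4 carries a second oxygen outside the ring. C2 bears one hydrogen and an aryl ring with a cyano group on it. C7 is a methylene carbon, and C1 and C6 share the double bond of the ring. Here is the step as drawn: `N#Cc1cccc([C@@H:2]2[CH:1]=[CH:6][CH2:7][O:3][S@@:4]2=O)c1>>N#Cc1cccc(/[CH:2]=[CH:1]/[CH:6]=[CH2:7])c1.O=[S:4]=[O:3]`. Read the two sides against each other. Two bonds break, C2-S4 and C7-O3. C2-C1 rises to a double bond, C6-C7 rises to a double bond, C1-C6 drops to a single bond, and O3-S4 rises to a double bond. On the right you find the chain from C2 to C7 as a diene with the aryl ring on C2, and beside it S4 with O3 and its other oxygen. The step drawn here, read from left to right, is a retro-hetero-Diels-Alder loss of sulfur dioxide from a sultine to a diene.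

Now we follow the step along its path, and energies are given in electronic energy at B3LYP-D3(BJ)/def2-SVP in the gas phase, unless something else is named, and a barrier is counted from the minimum at the reactant end of the path. Likewise, bond orders are Wiberg bond orders in the IAO basis and charges are IAO charges. The path has a single stage. Keep your eye on C2-S4 and C7-O3, the two bonds that break. At 1% of the stretch of the path in which the bonds change the electronic energy at B3LYP-D3(BJ)/def2-SVP in the gas phase is 3.9 kcal/mol above the minimum at the reactant end of the path, with C2-S4 at 1.95 Å (bond order 0.73), C7-O3 at 1.45 Å (0.91). Where does the transition state lie on the way to breaking C2-S4 and C7-O3? The transition state lies at 53% of the stretch of the path in which the bonds change. How high is the climb on the way to breaking C2-S4 and C7-O3? The climb comes out as a barrier in electronic energy above the minimum at the reactant end of the path at B3LYP-D3(BJ)/def2-SVP in the gas phase that comes to 18.5 kcal/mol. Beside it stands a barrier in electronic energy above the minimum at the reactant end of the path at ωB97M-V/def2-TZVP//B3LYP-D3(BJ)/def2-SVP in the gas phase that comes to 24.0 kcal/mol. How far have C2-S4 and C7-O3 got in bond order at that saddle point? The two breaking bonds have made 56% of their change in bond order at the transition state, on average: by that measure (under 40% early, over 60% late) it is central; where it lies on the way, in per cent of the stretch, is another measure. Now look at C2-S4 and C7-O3 at the saddle point itself. At 53% of the stretch of the path in which the bonds change the electronic energy at B3LYP-D3(BJ)/def2-SVP in the gas phase is 18.5 kcal/mol above the minimum at the reactant end of the path, with C2-S4 at 2.37 Å (bond order 0.34), C7-O3 at 1.89 Å (0.46). The point at 53% of that stretch is not the path's end: its energy stands 12.1 kcal/mol above the minimum at the product end of the path. The step has a reaction energy in electronic energy between the minima at the two ends of the path at B3LYP-D3(BJ)/def2-SVP in the gas phase that comes to 6.4 kcal/mol.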